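I start with what is drawn, one atom at a time. First the ketene, `O=[C:9]=[CH:3]F`. C3 carries the fluorine and one hydrogen. C9 is the central carbon and carries the terminal oxygen. Next the aldehyde, `C[Si](C)(C)OC[CH:2]=[O:4]`. C2 is the aldehyde carbon. It carries one hydrogen and a methylene group, and that methylene leads through an oxygen to the trimethylsilyl group. O4 is the aldehyde oxygen, double-bonded to C2.

Now I list what must change. Two bonds form: C3-C2 and C9-O4. C3-C9 drops to a single bond. C2-O4 drops to a single bond. The product `C[Si](C)(C)OC[C@@H:2]1[O:4][C:9](=O)[C@@H:3]1F` holds a four-membered ring. Its ring atoms are C2, C3, C9 and O4. The fluorine stays on C3, and the silyloxymethyl group stays on C2. I commit to this list before going on.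

What would the structures lead one to expect? The forecaster reasoned that C9 should be strongly electrophilic because the two cumulated pi systems would leave it poor in electrons. It reasoned that the fluorine on C3 should make the ketene still more electrophilic. It thought that the fluorine should also help carry the negative charge that would build on C3. One would expect O4 to add to C9 first. C2 would then take on positive character, and C3 would swing in only afterwards to close the ring. The forecaster pictured one transition state with the second bond forming on the way down, and it concluded that the path would run in two stages. The forecaster judged that a ring of four atoms must be paid for, and that the fluorine should reduce the cost. It expected the transition state to be central. It guessed a figure for the barrier as well.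

Now for the calculation. The level is B3LYP-D3(BJ)/def2-SVP in the gas phase and the energies are given in electronic energy, unless something else is named; a barrier is counted from the complex of the two partners. Charges are IAO charges and bond orders are Wiberg bond orders in the IAO basis.

Where is the top of the climb? The transition state lies at 25% of the stretch of the path in which the bonds change. The blind forecast that the transition state would be central does not hold: judged by how far the bond changes have come, the transition state is early. I stop at that point and look at the two contacts between the molecules, C3-C2 and C9-O4. At 25% of the stretch of the path in which the bonds change the electronic energy at B3LYP-D3(BJ)/def2-SVP in the gas phase is 12.7 kcal/mol above the complex of the two partners, with C3-C2 at 2.35 Å (bond order 0.23), C9-O4 at 1.86 Å (0.37).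

The height of that saddle point comes out as a 12.7 kcal/mol barrier in electronic energy above the complex of the two partners at B3LYP-D3(BJ)/def2-SVP in the gas phase. Beside it stands a 15.1 kcal/mol barrier in electronic energy above the complex of the two partners at ωB97M-V/def2-TZVP//B3LYP-D3(BJ)/def2-SVP in the gas phase. On the height, the blind forecast of 27.0 kcal/mol for the barrier in electronic energy above the complex of the two partners at B3LYP-D3(BJ)/def2-SVP in the gas phase came out 14.3 kcal/mol too high.

Then I follow the path toward the product. I stay with C3-C2 and C9-O4 to the end of the stretch. At 98% of the stretch of the path in which the bonds change the electronic energy at B3LYP-D3(BJ)/def2-SVP in the gas phase is 25.4 kcal/mol below the complex of the two partners, with C3-C2 at 1.59 Å (bond order 0.93), C9-O4 at 1.39 Å (0.98).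

Now the sequence of the two bonds. The blind forecast that C9-O4 would change before C3-C2 along the path has the numbers leaning its way: they put C9-O4 ahead, though not by enough on every measure for a firm call. What shape does the whole path take? The forecast that the path would run in two stages does not hold: along the path the bonds change in one stage.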